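What is the barrier of this step, given that one saddle point can be quoted as several numbers?

Start with the drawing: `[CH2:5]=[S+:2][O-:9].CC/[CH:7]=[CH:3]/C=O>>CC[C@@H:7]1[O:9][S:2][CH2:5][C@H:3]1C=O`. C3 carries a formyl group and C7 an ethyl group, and a double bond joins C3 to C7. In `[CH2:5]=[S+:2][O-:9]`, C5 is a methylene end bonded to S2, and S2 also bears O9, with a formal positive charge on S2 and a formal negative charge on O9.

As drawn, from left to right, this step is a 1,3-dipolar cycloaddition of a sulfine (a thiocarbonyl oxide) to an alkene.

The bonds C5-C3 and O9-C7 form, closing a ring of five atoms. C3-C7 drops to a single bond and C5-S2 drops to a single bond. The saddle point discussed here is the exo one, with the formyl group s-trans to the reacting C3-C7 double bond.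

The forecaster reasoned that the formyl group on C3 should speed the addition. It expected the small parent sulfine and the activated alkene to react readily. The forecaster reasoned that trading two pi bonds for two sigma bonds would release energy. It thought that losing the separated charges would add to that release. It expected the sulfur-oxygen single bond of the ring to be weak and to limit the release.

Now to the calculation. The level is ωB97M-V/def2-TZVP//B3LYP-D3(BJ)/def2-SVP in the gas phase and the energies are given in electronic energy, unless something else is named; a barrier is counted from the separated molecules. Bare electronic energy comes first: the step has a barrier of 19.2 kcal/mol in electronic energy above the separated molecules at ωB97M-V/def2-TZVP//B3LYP-D3(BJ)/def2-SVP in the gas phase. The blind forecast of 12.0 kcal/mol for the barrier in electronic energy above the separated molecules at ωB97M-V/def2-TZVP//B3LYP-D3(BJ)/def2-SVP in the gas phase was 7.2 kcal/mol too low.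

Next in line stands a barrier of 20.7 kcal/mol in electronic energy with zero-point energy above the separated molecules at ωB97M-V/def2-TZVP//B3LYP-D3(BJ)/def2-SVP in the gas phase. Enthalpy brings a barrier of 20.1 kcal/mol in enthalpy above the separated molecules at ωB97M-V/def2-TZVP//B3LYP-D3(BJ)/def2-SVP in the gas phase.

The free energy of activation is the free-energy difference between the saddle point and the starting molecules, the quantity on which a rate constant depends. With harmonic vibrations, the calculation arrives at a barrier of 33.1 kcal/mol in free energy (harmonic, 1 atm) above the separated molecules at ωB97M-V/def2-TZVP//B3LYP-D3(BJ)/def2-SVP in the gas phase. The other standard state carries a barrier of 31.2 kcal/mol in free energy (harmonic, 1 M) above the separated molecules at ωB97M-V/def2-TZVP//B3LYP-D3(BJ)/def2-SVP in the gas phase. The low-mode treatment gives a barrier of 33.5 kcal/mol in free energy (low modes after Grimme, 1 atm) above the separated molecules at ωB97M-V/def2-TZVP//B3LYP-D3(BJ)/def2-SVP in the gas phase. Its partner at the other standard state is a barrier of 31.6 kcal/mol in free energy (low modes after Grimme, 1 M) above the separated molecules at ωB97M-V/def2-TZVP//B3LYP-D3(BJ)/def2-SVP in the gas phase.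

Now the level of theory. Keeping the structures of the saddle point and of the minima on both sides as B3LYP-D3(BJ)/def2-SVP gave them, the barrier in electronic energy above the separated molecules in the gas phase is 8.7 kcal/mol at B3LYP-D3(BJ)/def2-SVP, 18.9 kcal/mol at M06-2X/def2-TZVP, 16.0 kcal/mol at ωB97X-D/6-311+G(d,p), 21.9 kcal/mol at ωB97X-D/def2-TZVP and 19.2 kcal/mol at ωB97M-V/def2-TZVP. Take the shifts one by one. Set against B3LYP-D3(BJ)/def2-SVP, M06-2X/def2-TZVP//B3LYP-D3(BJ)/def2-SVP raises the barrier, counted from the separated molecules, by 10.2 kcal/mol, both in electronic energy in the gas phase. Next, set against B3LYP-D3(BJ)/def2-SVP, ωB97X-D/6-311+G(d,p)//B3LYP-D3(BJ)/def2-SVP raises the barrier, counted from the separated molecules, by 7.2 kcal/mol, both in electronic energy in the gas phase. Then, set against B3LYP-D3(BJ)/def2-SVP, ωB97X-D/def2-TZVP//B3LYP-D3(BJ)/def2-SVP raises the barrier, counted from the separated molecules, by 13.2 kcal/mol, both in electronic energy in the gas phase.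

Continuum media come last, beginning with the two models of one solvent. Going from the gas phase to a conductor-like polarizable continuum model of acetonitrile at B3LYP-D3(BJ)/def2-SVP, in electronic energy, raises the barrier, counted from the separated molecules, by 2.5 kcal/mol. Going from the gas phase to the SMD (solvation model based on density) continuum model of acetonitrile at B3LYP-D3(BJ)/def2-SVP, in electronic energy, raises the barrier, counted from the separated molecules, by 1.4 kcal/mol. The other solvent has two models as well. Going from the gas phase to a conductor-like polarizable continuum model of toluene at B3LYP-D3(BJ)/def2-SVP, in electronic energy, raises the barrier, counted from the separated molecules, by 1.2 kcal/mol. Going from the gas phase to the SMD (solvation model based on density) continuum model of toluene at B3LYP-D3(BJ)/def2-SVP, in electronic energy, moves the barrier, counted from the separated molecules, by 0.8 kcal/mol, which counts as about the same.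

Where does the step lead? The path ends with a reaction energy in electronic energy between the minima at the two ends of the path at ωB97M-V/def2-TZVP//B3LYP-D3(BJ)/def2-SVP in the gas phase that comes to -27.6 kcal/mol. The same ends show a reaction energy in electronic energy between the minima at the two ends of the path at B3LYP-D3(BJ)/def2-SVP in the gas phase that comes to -32.5 kcal/mol. The step also has a reaction energy in electronic energy between the separate, relaxed molecules of the two sides at ωB97M-V/def2-TZVP//B3LYP-D3(BJ)/def2-SVP in the gas phase that comes to -33.4 kcal/mol. The blind forecast of -32.0 kcal/mol for the reaction energy in electronic energy between the separate, relaxed molecules of the two sides at ωB97M-V/def2-TZVP//B3LYP-D3(BJ)/def2-SVP in the gas phase was 1.4 kcal/mol too high, which counts as a hit.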